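`C[N+:6](=[CH2:8])[N-:1]C(=O)C(F)(F)F.c1coc([C:3]#[CH:5])c1`

How much does the barrier of this step differ from one level of theory to the next?

The bonds to be made are C8-C3 and N1-C5, as the reaction drawn here shows: `C[N+:6](=[CH2:8])[N-:1]C(=O)C(F)(F)F.c1coc([C:3]#[CH:5])c1>>C[N:6]1[CH2:8][C:3](c2ccco2)=[CH:5][N:1]1C(=O)C(F)(F)F`. Nothing is broken outright: C8-N6 drops to a single bond, and the triple bond C3-C5 ends as a double bond. As drawn, from left to right, this step is a 1,3-dipolar cycloaddition of an azomethine imine to an alkyne. In the product, N1, N6, C8, C3 and C5 make up a ring of five atoms; N1 carries the trifluoroacetyl group, N6 a methyl group and C3 the furan ring.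

The saddle point and the minima on both sides were optimised at B3LYP-D3(BJ)/def2-SVP in the gas phase, and every other level is a single point on those structures. What does each of those levels do to the barrier, and what barrier does each one give? For the energies, what follows is electronic energy at B3LYP-D3(BJ)/def2-SVP in the gas phase, with each barrier counted from the separated molecules, wherever nothing else is named.

Take the shifts before the barriers themselves. On the basis set of the geometry, with B3LYP-D3(BJ)/def2-SVP as the reference, B3LYP/def2-SVP//B3LYP-D3(BJ)/def2-SVP gives a barrier, counted from the separated molecules, that is 8.4 kcal/mol higher, in electronic energy in the gas phase. With another functional on that basis set, with B3LYP-D3(BJ)/def2-SVP as the reference, PBE0-D3(BJ)/def2-SVP//B3LYP-D3(BJ)/def2-SVP gives a barrier, counted from the separated molecules, that is 1.1 kcal/mol lower, in electronic energy in the gas phase. The remaining two levels share one functional and differ in basis set. For the first of this pair, with B3LYP-D3(BJ)/def2-SVP as the reference, M06-2X/6-31G(d)//B3LYP-D3(BJ)/def2-SVP gives a barrier, counted from the separated molecules, that is 1.6 kcal/mol higher, in electronic energy in the gas phase. For the second, with B3LYP-D3(BJ)/def2-SVP as the reference, M06-2X/6-311+G(d,p)//B3LYP-D3(BJ)/def2-SVP gives a barrier, counted from the separated molecules, that is 4.0 kcal/mol higher, in electronic energy in the gas phase.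

Now the barriers, in the same order of levels. The geometry's own level yields a barrier of 3.8 kcal/mol at B3LYP-D3(BJ)/def2-SVP in the gas phase, in electronic energy, above the separated molecules. Next in the calculation comes a barrier of 12.2 kcal/mol at B3LYP/def2-SVP//B3LYP-D3(BJ)/def2-SVP in the gas phase, in electronic energy, above the separated molecules. Then stands a barrier of 2.7 kcal/mol at PBE0-D3(BJ)/def2-SVP//B3LYP-D3(BJ)/def2-SVP in the gas phase, in electronic energy, above the separated molecules. The pair closes the series, opening with a barrier of 5.4 kcal/mol at M06-2X/6-31G(d)//B3LYP-D3(BJ)/def2-SVP in the gas phase, in electronic energy, above the separated molecules. Its partner gives a barrier of 7.8 kcal/mol at M06-2X/6-311+G(d,p)//B3LYP-D3(BJ)/def2-SVP in the gas phase, in electronic energy, above the separated molecules.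

And the other end of the path, the closed ring set against the two starting molecules? The geometry's own level gives a reaction energy of -64.3 kcal/mol at B3LYP-D3(BJ)/def2-SVP in the gas phase, in electronic energy, between the separate, relaxed molecules of the two sides. The same order of levels continues with a reaction energy of -56.7 kcal/mol at B3LYP/def2-SVP//B3LYP-D3(BJ)/def2-SVP in the gas phase, in electronic energy, between the separate, relaxed molecules of the two sides. After it the computed value is a reaction energy of -73.3 kcal/mol at PBE0-D3(BJ)/def2-SVP//B3LYP-D3(BJ)/def2-SVP in the gas phase, in electronic energy, between the separate, relaxed molecules of the two sides. The pair that shares a functional has a reaction energy of -66.1 kcal/mol at M06-2X/6-31G(d)//B3LYP-D3(BJ)/def2-SVP in the gas phase, in electronic energy, between the separate, relaxed molecules of the two sides, and then a reaction energy of -60.2 kcal/mol at M06-2X/6-311+G(d,p)//B3LYP-D3(BJ)/def2-SVP in the gas phase, in electronic energy, between the separate, relaxed molecules of the two sides.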